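I start with the bonds in `CCO[C:5]1=[CH:6][CH:4]=[CH:9][S:3][C:1]1(C)C>>CCO[C:5](/[CH:6]=[CH:4]\[CH:9]=[S:3])=[C:1](C)C`. One bond has to break: S3-C1. No new bond joins two atoms that were apart. The ring as drawn has six atoms, with the ethoxy group on C5 and two methyl groups on C1. What remains is a shift of the double bonds. S3-C9 rises to a double bond. C1-C5 rises to a double bond, and so does C6-C4. C5-C6 drops to a single bond, and C4-C9 drops to a single bond. The step drawn here, read from left to right, is a six-electron ring opening of a 2H-thiopyran, in which the bond from sulfur to the saturated ring carbon breaks, to an open-chain thiocarbonyl compound with a cis middle double bond.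

I commit to that reading of the structures. Now I set out what is open. How high is the barrier? What does the reaction energy come to? How far does each number differ from level to level?

The saddle point and the minima on both sides were optimised at B3LYP-D3(BJ)/def2-SVP. Every other level I use is a single point on those structures. Here the level is B3LYP-D3(BJ)/def2-SVP in the gas phase, energies are told in electronic energy and a barrier is measured from the reactant at its lowest located minimum, save where something else is named. I begin at the geometry's own level, which gives a barrier that comes to 27.1 kcal/mol in electronic energy above the reactant at its lowest located minimum at B3LYP-D3(BJ)/def2-SVP in the gas phase. For the two ends of the step I note a reaction energy that comes to 17.0 kcal/mol in electronic energy between the reactant and the product, each at its lowest located minimum at B3LYP-D3(BJ)/def2-SVP in the gas phase.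

I take the basis set next. What does B3LYP-D3(BJ)/def2-TZVP give? On those geometries I get a barrier that comes to 27.5 kcal/mol in electronic energy above the reactant at its lowest located minimum at B3LYP-D3(BJ)/def2-TZVP//B3LYP-D3(BJ)/def2-SVP in the gas phase. Between the two ends I write down a reaction energy that comes to 16.3 kcal/mol in electronic energy between the reactant and the product, each at its lowest located minimum at B3LYP-D3(BJ)/def2-TZVP//B3LYP-D3(BJ)/def2-SVP in the gas phase. Now I set this beside my starting value. In electronic energy in the gas phase, the change from B3LYP-D3(BJ)/def2-SVP to B3LYP-D3(BJ)/def2-TZVP//B3LYP-D3(BJ)/def2-SVP moves the barrier, counted from the reactant at its lowest located minimum, by 0.4 kcal/mol: the two values count as about the same.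

Now I change the functional and return to the first basis set, with PBE0-D3(BJ)/def2-SVP. Here I get a barrier that comes to 31.8 kcal/mol in electronic energy above the reactant at its lowest located minimum at PBE0-D3(BJ)/def2-SVP//B3LYP-D3(BJ)/def2-SVP in the gas phase. The two ends now stand apart by a reaction energy that comes to 22.2 kcal/mol in electronic energy between the reactant and the product, each at its lowest located minimum at PBE0-D3(BJ)/def2-SVP//B3LYP-D3(BJ)/def2-SVP in the gas phase. I make the same comparison again. In electronic energy in the gas phase, the change from B3LYP-D3(BJ)/def2-SVP to PBE0-D3(BJ)/def2-SVP//B3LYP-D3(BJ)/def2-SVP raises the barrier, counted from the reactant at its lowest located minimum, by 4.7 kcal/mol.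

A third functional remains, and I have it with two basis sets. I take M06-2X/6-311+G(d,p) and note a barrier that comes to 33.4 kcal/mol in electronic energy above the reactant at its lowest located minimum at M06-2X/6-311+G(d,p)//B3LYP-D3(BJ)/def2-SVP in the gas phase. Its counterpart for the ends is a reaction energy that comes to 20.6 kcal/mol in electronic energy between the reactant and the product, each at its lowest located minimum at M06-2X/6-311+G(d,p)//B3LYP-D3(BJ)/def2-SVP in the gas phase. Once more I look at the shift. In electronic energy in the gas phase, the change from B3LYP-D3(BJ)/def2-SVP to M06-2X/6-311+G(d,p)//B3LYP-D3(BJ)/def2-SVP raises the barrier, counted from the reactant at its lowest located minimum, by 6.3 kcal/mol.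

One level is left, M06-2X/def2-TZVP. On the same structures the calculation has a barrier that comes to 34.8 kcal/mol in electronic energy above the reactant at its lowest located minimum at M06-2X/def2-TZVP//B3LYP-D3(BJ)/def2-SVP in the gas phase. For the ends I record a reaction energy that comes to 21.5 kcal/mol in electronic energy between the reactant and the product, each at its lowest located minimum at M06-2X/def2-TZVP//B3LYP-D3(BJ)/def2-SVP in the gas phase. I close with the last shift. In electronic energy in the gas phase, the change from B3LYP-D3(BJ)/def2-SVP to M06-2X/def2-TZVP//B3LYP-D3(BJ)/def2-SVP raises the barrier, counted from the reactant at its lowest located minimum, by 7.7 kcal/mol.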